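The first thought on seeing the structures goes to the lactone bridge in the reaction as drawn: `O=[C:4]1[C@H:1]2[C@@H](Oc3ccccc3)C[C@H:8]([CH:5]=[CH:6]2)[O:2]1>>O=[C:4]=[O:2].c1ccc(O[C@H]2C[CH:8]=[CH:5][CH:6]=[CH:1]2)cc1`. As drawn, from left to right, this step is a retro-Diels-Alder loss of carbon dioxide from the bicyclic adduct of a 2-pyrone and an alkene. The reactant is a bicyclic lactone with C1 and C8 as bridgeheads. Three bridges of two atoms join them: C4 and O2 of the ester group, C6 and C5 of the alkene, and a pair of carbons that bears a phenoxy group on the carbon next to C1. The methylene carbon of that third bridge is bonded to C8. C4 is the carbonyl carbon, bonded to C1 and to O2, and O2 is bonded to C8. Two bonds break, C1-C4 and C8-O2, and carbon dioxide leaves. O2-C4 rises to a double bond, C1-C6 and C5-C8 rise to double bonds in the diene, and C6-C5 drops to a single bond.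

The forecaster reasoned that C8-O2 was the weaker of the two breaking bonds. It thought that the lone pairs on O2 would assist that cleavage by starting the second carbonyl bond. The forecaster pictured both breaking bonds as clearly stretched at the transition state. The forecaster argued that a carbon-carbon bond starts longer, so C1-C4 should end up the longer of the two at that point. The forecaster judged that carbon dioxide would be a very stable leaving fragment and that the diene would gain conjugation. It concluded that the driving force should be large. The forecaster inferred that the transition state need not resemble the products closely and would stand near the middle of the path. The forecaster reasoned that a loss of carbon dioxide from a bicyclic lactone would require heating, and it inferred its figure for the barrier from that.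

The computed path takes these questions one after the other. Barriers are counted from the minimum at the reactant end of the path; unless something else is named they are given in electronic energy, in the gas phase, at ωB97M-V/def2-TZVP//B3LYP-D3(BJ)/def2-SVP. How high is the climb? The calculation gives a barrier in electronic energy above the minimum at the reactant end of the path at ωB97M-V/def2-TZVP//B3LYP-D3(BJ)/def2-SVP in the gas phase that comes to 38.8 kcal/mol. The blind forecast of 33.0 kcal/mol for the barrier in electronic energy above the minimum at the reactant end of the path at ωB97M-V/def2-TZVP//B3LYP-D3(BJ)/def2-SVP in the gas phase lies 5.8 kcal/mol under the calculated value. The overall change comes to a -6.0 kcal/mol reaction energy in electronic energy between the minima at the two ends of the path at ωB97M-V/def2-TZVP//B3LYP-D3(BJ)/def2-SVP in the gas phase.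

Geometry is the next question, beginning with the carbon-carbon bond. The optimised structures have C1-C4 measuring 1.53 Å at the reactant end of the path and C1-C4 measuring 1.80 Å at the transition state. The forecast of 2.20 Å for C1-C4 is 0.40 Å longer than the calculated value. Turning to the carbon-oxygen bond, the same structures show C8-O2 measuring 1.45 Å at the reactant end of the path and C8-O2 measuring 2.17 Å at the transition state. The forecast of 2.05 Å for C8-O2 is 0.12 Å shorter than the calculated value and counts as a hit. The guess that C1-C4 would be the longer of the two breaking bonds at the transition state does not hold.

What remains is the electronic look of the saddle point and its place on the path. Bond orders are Wiberg bond orders in the IAO basis and charges are IAO charges, at B3LYP-D3(BJ)/def2-SVP. The bond order of C8-O2 at the transition state, 0.28, is smaller than that of C1-C4, 0.58. Within the ring, the structure has a bond order of 1.27 for C1-C6 at the transition state and a bond order of 1.42 for C5-C8. The departing carbon dioxide unit has a bond order of 1.51 for O2-C4, and the central ring bond has a bond order of 1.45 for C6-C5. The atoms of the carbon-oxygen bond carry charges as well. O2 has a charge of -0.34 e on O2 at the reactant end of the path and a charge of -0.43 e on O2 at the transition state. C8 has a charge of 0.08 e on C8 at the reactant end of the path and a charge of 0.06 e on C8 at the transition state. What of the sequence? The path runs in one stage, and along the path C8-O2 changes before C1-C4. How far have the two breaking bonds come? C1-C4 has covered 38% of the way to its product bond order at the transition state, and C8-O2 has covered 69% of the way to its product bond order. On average the two breaking bonds stand at 53% of their change in bond order, with a synchronicity of 0.71 at the transition state. The blind forecast that the transition state would be central holds: this is a central transition state.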